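`CC[C:6](/[CH:4]=[CH:7]\[CH:2]=[CH2:9])=[C:3]=O`

An ethyl group sits on C6, next to the ketene carbon C3, in `CC[C:6](/[CH:4]=[CH:7]\[CH:2]=[CH2:9])=[C:3]=O>>CC[C:6]1=[CH:4][CH:7]=[CH:2][CH2:9][C:3]1=O`. As drawn, from left to right, this step is a six-electron ring closure of a dienylketene to a cyclohexa-2,4-dienone. C3 bears the oxygen and is joined to C6 alone among the carbons. The other reacting atom, C9, is the methylene end of the chain, with two hydrogens and a bond to C2. C4, C7 and C2 each carry one hydrogen, and the C4-C7 double bond is drawn cis, with C6 and C2 on the same side. The two chain ends become joined: C3-C9 forms. C3-C6, C4-C7 and C2-C9 each drop to a single bond, and C6-C4 and C7-C2 each rise to a double bond. What is new in `CC[C:6]1=[CH:4][CH:7]=[CH:2][CH2:9][C:3]1=O` is a six-membered carbon ring, closed at C3, now a ketone carbon bearing C9, and at C9, now a ring methylene. Barriers from the reactant at its lowest located minimum, in electronic energy, in the gas phase, on geometries optimised at B3LYP-D3(BJ)/def2-SVP. From M06-2X/def2-TZVP to ωB97M-V/def2-TZVP this step's barrier goes from 12.8 kcal/mol to 12.2 kcal/mol: by -0.6 kcal/mol. Among the 115 steps of its class computed alike the median move is -0.7 kcal/mol; between -1.1 kcal/mol and -0.4 kcal/mol lie eight of ten: this step lies inside that span. Add the class's median to a barrier at M06-2X/def2-TZVP: in eight of ten or more of these steps the sum lay within 0.4 kcal/mol of the barrier at ωB97M-V/def2-TZVP; on a next step of the class allow for as much. This step's own two misses: 0.6 kcal/mol with nothing added, 0.1 kcal/mol with the median added (12.1 kcal/mol against 12.2 kcal/mol); the second is within the allowance. This step is itself among the 115 steps counted.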